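`C[CH:6](C)C.N[NH:5][CH:3]=O`

C6-C3 and H6-N5 form, C6-H6 and N5-C3 break: what barrier does the step `C[CH:6](C)C.N[NH:5][CH:3]=O>>C[C:6](C)(C)[CH:3]=O.N[NH2:5]` have, and how does that barrier stand among steps of its kind? A carbon-carbon bond forms, a hydrogen-nitrogen bond forms, a carbon-hydrogen bond breaks and a carbon-nitrogen bond breaks: this pattern the step shares with the other members of its class, steps that start from two molecules, all from a public data set, all recomputed alike. Of a structure only the changing bonds, and which of them have an atom in common, decide on membership; 10 non-hydrogen atoms is the largest member's size.

The first molecule, `C[CH:6](C)C`, is isobutane, an alkane with no heteroatom. C6 is its tertiary carbon: it carries three methyl groups and the hydrogen H6, and the other nine hydrogens of the molecule stand on those methyl groups. The second molecule, `N[NH:5][CH:3]=O`, is formic hydrazide. C3 is its formyl carbon, with a double bond to oxygen, one hydrogen and a single bond to N5. N5 is the inner nitrogen of the hydrazine unit: it carries one hydrogen of its own and is bonded to a terminal amino group. Each molecule is neutral as drawn, and neither holds a ring. The formyl group and H6 trade places between C6 and N5, and at the saddle point C6, H6, N5 and C3 are the four atoms of a ring. New in the products are a quaternary C6, bearing three methyl groups and the formyl carbon C3, in the aldehyde `C[C:6](C)(C)[CH:3]=O`, and an N5 bearing the former H6 in hydrazine, `NN`.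

Electronic energies in the gas phase, barriers from the separated molecules; both levels on geometries from B3LYP-D3(BJ)/def2-SVP. This step's barrier reads 83.0 kcal/mol at B3LYP/def2-SVP and 75.4 kcal/mol at B3LYP-D3(BJ)/def2-SVP, a move by -7.6 kcal/mol. In its class, 130 steps computed alike, the same change comes to -6.1 kcal/mol in the median and to between -7.7 kcal/mol and -4.8 kcal/mol in eight of ten: this step lies inside that span. The barrier at B3LYP-D3(BJ)/def2-SVP of a next step computed alike is estimated by its barrier at B3LYP/def2-SVP with the class's median added, give or take 1.6 kcal/mol: in the class itself that held for eight of ten or more of the steps. With nothing added this step's barriers at B3LYP/def2-SVP and at B3LYP-D3(BJ)/def2-SVP lie 7.6 kcal/mol apart; the sum with the median, 76.9 kcal/mol, is 1.5 kcal/mol off, within the allowance. This step is itself among the 130 steps counted.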